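What can be read off the drawings alone? Both reactants, `[O:10]=[C:4]1[CH:9]=[C:5](c2ccco2)[O:6][C:8]1=[O:1]` and `[O:10]=[C:4]1[CH:9]=[C:5](C(F)F)[O:6][C:8]1=[O:1]`, are five-membered rings of O6, C5, C9, C4 and C8, with O10 on C4 and O1 on C8. O6-C8 and C8-C4 break, and C8 leaves with O1 as carbon monoxide. What stays is an open chain, `[O:10]=[C:4]=[CH:9][C:5](=[O:6])c1ccco1` in one case and `[O:10]=[C:4]=[CH:9][C:5](=[O:6])C(F)F` in the other. The varied group sits on C5, itself one of the reacting atoms: a 2-furyl ring in one member, a difluoromethyl group in the other. C5 is bonded to O6, and O6 is one end of a breaking bond.

What should such a change do to the barrier? The forecaster reasoned that C5 and O6 would turn electron-poor at the transition state. It expected the 2-furyl ring to feed electron density into C5 and so stabilise that transition state. The forecaster argued that the fluorines of the difluoromethyl group would pull density from C5 and offer no such help. The forecaster concluded that the 2-furyl member would have the lower barrier, and it guessed the size of that gap too.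

What follows is electronic energy at ωB97M-V/def2-TZVP on geometries from B3LYP-D3(BJ)/def2-SVP in the gas phase wherever nothing else is named, with each barrier counted from the reactant at its lowest located minimum. On the order of the two barriers, the blind forecast that the 2-furyl member would have the lower barrier does not hold: the barrier in electronic energy above the reactant at its lowest located minimum at ωB97M-V/def2-TZVP//B3LYP-D3(BJ)/def2-SVP in the gas phase for the 2-furyl member, 26.8 kcal/mol, is higher than that for the difluoromethyl member, 24.6 kcal/mol. The blind forecast of 2.5 kcal/mol for the gap by which the 2-furyl member would lie below the other, both barriers taken in electronic energy above the reactant at its lowest located minimum at ωB97M-V/def2-TZVP//B3LYP-D3(BJ)/def2-SVP in the gas phase, came out 4.7 kcal/mol too large.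

What, then, is the difference from one member to the other? The barrier in electronic energy above the reactant at its lowest located minimum at ωB97M-V/def2-TZVP//B3LYP-D3(BJ)/def2-SVP in the gas phase of the 2-furyl member lies 2.2 kcal/mol above that of the difluoromethyl member.

Next come the two transition states, bond by bond. By bond order is meant the Wiberg bond order in the IAO basis, at B3LYP-D3(BJ)/def2-SVP. The group stands on C5, and O6 is bonded to C5. The next bond to ask about is O6-C8. How long is it in each structure, and how long is its partner? One optimised structure has lengths of 2.06 Å for O6-C8 and 2.07 Å for C8-C4 at the transition state of the 2-furyl member, and the other has lengths of 2.07 Å for O6-C8 and 2.01 Å for C8-C4 at the transition state of the difluoromethyl member. Do the two members part on O6-C8? The two members are about the same in the O6-C8 distance and the mean share of their change in bond order that the two breaking bonds have made, all at the transition state. The other bond at C8 is C8-C4, and here C8-C4 at the transition state of the 2-furyl member, 2.07 Å, is longer than that bond at the transition state of the difluoromethyl member, 2.01 Å.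

Within each member, which of the two breaking bonds has come further? At the transition state of the 2-furyl member, C8-C4 is less advanced than O6-C8, and at the transition state of the difluoromethyl member, O6-C8 is further along than C8-C4. How evenly do the two bonds change? The synchronicity at the transition state of the 2-furyl member, 0.88, is larger than that at the transition state of the difluoromethyl member, 0.82. Where on the path does the saddle point lie? The transition state is late in both members.

And where does the step end? The reaction energy in electronic energy between the separate, relaxed molecules of the two sides at ωB97M-V/def2-TZVP//B3LYP-D3(BJ)/def2-SVP in the gas phase for the 2-furyl member, 13.2 kcal/mol, is higher than that for the difluoromethyl member, 9.9 kcal/mol. One question remains: what do the barriers look like with the energy taken from the geometry's own method? The barrier in electronic energy above the reactant at its lowest located minimum at B3LYP-D3(BJ)/def2-SVP in the gas phase for the 2-furyl member, 27.3 kcal/mol, is higher than that for the difluoromethyl member, 23.9 kcal/mol.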